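`Br[C:5]([CH:6]=[CH2:2])=[CH2:9].C[C:1]([N+](=O)[O-])=[CH2:3]`

Let us look at the ring of six reacting atoms at the saddle point: C1, C2, C6, C5, C9, C3, and back to C1. As drawn, from left to right, this step is a Diels-Alder reaction. One molecule, `[CH2:2]=[CH:6][C:5](=[CH2:9])Br`, carries bromine on C5, and its carbon chain runs C9, C5, C6, C2. The other, `[CH2:3]=[C:1](C)[N+](=O)[O-]`, carries a methyl group and the nitro group on C1, with C3 as its methylene end. In the product, `C[C@@:1]1([N+](=O)[O-])[CH2:2][CH:6]=[C:5](Br)[CH2:9][CH2:3]1`, C2-C1 forms and C9-C3 forms. C6-C5 rises to a double bond. C2-C6 drops to a single bond, C5-C9 drops to a single bond, and C1-C3 drops to a single bond.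

The saddle point is exo. It was optimised at B3LYP-D3(BJ)/def2-SVP, as were the minima on both sides, and every other level on our board is a single point on those optimised structures. Two questions go up beside the drawing. How high is the barrier at the level of the optimisation, and what is the reaction energy there? And how far do those two numbers differ at the other levels?

For the energies, barriers are counted from the separated molecules; unless something else is named they are given in electronic energy, in the gas phase, at B3LYP-D3(BJ)/def2-SVP. The calculation gives a barrier of 9.5 kcal/mol in electronic energy above the separated molecules at B3LYP-D3(BJ)/def2-SVP in the gas phase. For the whole step we write down a -50.0 kcal/mol reaction energy in electronic energy between the separate, relaxed molecules of the two sides at B3LYP-D3(BJ)/def2-SVP in the gas phase.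

Next on the board stands B3LYP-D3(BJ)/def2-TZVP. Here the saddle point has a barrier of 13.3 kcal/mol in electronic energy above the separated molecules at B3LYP-D3(BJ)/def2-TZVP//B3LYP-D3(BJ)/def2-SVP in the gas phase. The two sides of the step now have a -42.0 kcal/mol reaction energy in electronic energy between the separate, relaxed molecules of the two sides at B3LYP-D3(BJ)/def2-TZVP//B3LYP-D3(BJ)/def2-SVP in the gas phase. We note the shift as well: going from B3LYP-D3(BJ)/def2-SVP to B3LYP-D3(BJ)/def2-TZVP//B3LYP-D3(BJ)/def2-SVP, in electronic energy in the gas phase, raises the barrier, counted from the separated molecules, by 3.8 kcal/mol.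

What does B3LYP-D3(BJ)/6-31G(d) make of this saddle point? We find a barrier of 8.7 kcal/mol in electronic energy above the separated molecules at B3LYP-D3(BJ)/6-31G(d)//B3LYP-D3(BJ)/def2-SVP in the gas phase. For the step as a whole, the entry is a -49.7 kcal/mol reaction energy in electronic energy between the separate, relaxed molecules of the two sides at B3LYP-D3(BJ)/6-31G(d)//B3LYP-D3(BJ)/def2-SVP in the gas phase. On the shift, going from B3LYP-D3(BJ)/def2-SVP to B3LYP-D3(BJ)/6-31G(d)//B3LYP-D3(BJ)/def2-SVP, in electronic energy in the gas phase, moves the barrier, counted from the separated molecules, by 0.8 kcal/mol, which counts as about the same.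

Two levels remain, and we take them one at a time. This single point yields a barrier of 18.9 kcal/mol in electronic energy above the separated molecules at B3LYP/def2-SVP//B3LYP-D3(BJ)/def2-SVP in the gas phase. Between reactants and product we write a -41.5 kcal/mol reaction energy in electronic energy between the separate, relaxed molecules of the two sides at B3LYP/def2-SVP//B3LYP-D3(BJ)/def2-SVP in the gas phase. In the shift column, going from B3LYP-D3(BJ)/def2-SVP to B3LYP/def2-SVP//B3LYP-D3(BJ)/def2-SVP, in electronic energy in the gas phase, raises the barrier, counted from the separated molecules, by 9.5 kcal/mol.

The final entry on the board comes now. The computed saddle point has a barrier of 18.1 kcal/mol in electronic energy above the separated molecules at B3LYP/6-31G(d)//B3LYP-D3(BJ)/def2-SVP in the gas phase. For reactants and product we add a -41.2 kcal/mol reaction energy in electronic energy between the separate, relaxed molecules of the two sides at B3LYP/6-31G(d)//B3LYP-D3(BJ)/def2-SVP in the gas phase. The shift closes the column: going from B3LYP-D3(BJ)/def2-SVP to B3LYP/6-31G(d)//B3LYP-D3(BJ)/def2-SVP, in electronic energy in the gas phase, raises the barrier, counted from the separated molecules, by 8.7 kcal/mol. Outside that comparison, ωB97M-V/def2-TZVP, which benchmarks usually find more accurate, gives this step a barrier of 17.1 kcal/mol and a reaction energy of -50.9 kcal/mol on the same geometries.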